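I start with the ring of atoms in which the bonds change, and I read it off the reaction as drawn: `Clc1ccccc1[N:5]=[N+:7]=[N-:4].CO/[CH:6]=[CH:3]/C#N>>CO[C@@H:6]1[N:4]=[N:7][N:5](c2ccccc2Cl)[C@H:3]1C#N`. At the saddle point the reacting atoms N5, N7, N4, C6 and C3 form a ring of five atoms. As drawn, from left to right, this step is a 1,3-dipolar cycloaddition of an azide to an alkene.

Now the atoms, one at a time. N5 carries the chlorophenyl ring. C3 carries the cyano group. C6 carries the methoxy group. I mark the new bonds: N5-C3 forms, and N4-C6 forms. C3-C6 drops to a single bond. N5-N7 drops to a single bond.

Next I fix the geometry. The saddle point and the minima on both sides were optimised at B3LYP-D3(BJ)/def2-SVP. Every other level here is a single point on those structures. That leaves me three questions. How high is the barrier at the geometry's own level? What does each other level do to that barrier? And what becomes of the reaction energy?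

Unless something else is named, an energy here is an electronic energy at B3LYP-D3(BJ)/def2-SVP in the gas phase and a barrier is counted from the separated molecules.

I take the dispersion term first. At B3LYP-D3(BJ)/def2-SVP, in electronic energy, the D3(BJ) dispersion term lowers the barrier, counted from the separated molecules, by 7.3 kcal/mol. Now I turn to a different functional and a different basis set. With B3LYP-D3(BJ)/def2-SVP as the reference, M06-2X/6-311+G(d,p)//B3LYP-D3(BJ)/def2-SVP gives a barrier, counted from the separated molecules, that is 3.9 kcal/mol higher, in electronic energy in the gas phase. The same basis set with another functional comes next. With B3LYP-D3(BJ)/def2-SVP as the reference, ωB97X-D/6-311+G(d,p)//B3LYP-D3(BJ)/def2-SVP gives a barrier, counted from the separated molecules, that is 4.0 kcal/mol higher, in electronic energy in the gas phase.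

Now the barriers themselves, in the same order. I start from a barrier that comes to 18.5 kcal/mol above the separated molecules, in electronic energy at B3LYP-D3(BJ)/def2-SVP in the gas phase. Then I write down a barrier that comes to 25.8 kcal/mol above the separated molecules, in electronic energy at B3LYP/def2-SVP//B3LYP-D3(BJ)/def2-SVP in the gas phase. Beside it I put a barrier that comes to 22.4 kcal/mol above the separated molecules, in electronic energy at M06-2X/6-311+G(d,p)//B3LYP-D3(BJ)/def2-SVP in the gas phase. My list of barriers ends with a barrier that comes to 22.5 kcal/mol above the separated molecules, in electronic energy at ωB97X-D/6-311+G(d,p)//B3LYP-D3(BJ)/def2-SVP in the gas phase.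

Now the reaction energies, again in that order. I begin with a reaction energy of -16.9 kcal/mol between the separate, relaxed molecules of the two sides, in electronic energy at B3LYP-D3(BJ)/def2-SVP in the gas phase. Then comes a reaction energy of -9.5 kcal/mol between the separate, relaxed molecules of the two sides, in electronic energy at B3LYP/def2-SVP//B3LYP-D3(BJ)/def2-SVP in the gas phase. Next I note a reaction energy of -22.3 kcal/mol between the separate, relaxed molecules of the two sides, in electronic energy at M06-2X/6-311+G(d,p)//B3LYP-D3(BJ)/def2-SVP in the gas phase. I finish on a reaction energy of -22.2 kcal/mol between the separate, relaxed molecules of the two sides, in electronic energy at ωB97X-D/6-311+G(d,p)//B3LYP-D3(BJ)/def2-SVP in the gas phase.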